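`C[C:7](=[O:9])[CH2:5][B:3](Cl)Cl`

B3-O9 has to be made and B3-C5 has to be broken, and you can find both in the reaction as drawn: `C[C:7](=[O:9])[CH2:5][B:3](Cl)Cl>>C[C:7]([O:9][B:3](Cl)Cl)=[CH2:5]`. The step drawn here, read from left to right, is a 1,3-shift of boron from carbon to oxygen in an alpha-boryl ketone.

Let us read the left side, starting with the reactant. What is it? A small ketone: C7 carries the methyl group, a double bond to O9 and a single bond to C5. What does C5 carry? Two hydrogens, plus its bonds to C7 and to B3, so this carbon is a methylene link between the carbonyl carbon and boron. And B3? It holds two chlorines and C5, three neighbours in all. O9 has C7 as its one neighbour, and on this side it has no bond to boron. Note that the boron shifts with both its chlorines attached: neither chlorine is labelled, and neither changes its bond. The methyl group stays on C7, and the two hydrogens stay on C5.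

What else has to change when boron shifts from C5 to O9? Two bonds that remain in place change their order. C5-C7 rises to a double bond, and C7-O9 drops to a single bond. What is new on the right, then? C5 is now a terminal methylene carbon free of boron, and O9 bears both C7 and B3, with oxygen in place of carbon as the third neighbour of boron.

Both barriers are electronic energies in the gas phase, counted from the reactant at its lowest located minimum, on geometries from B3LYP-D3(BJ)/def2-SVP. From B3LYP/def2-SVP to B3LYP-D3(BJ)/def2-SVP this step's barrier goes from 13.1 kcal/mol to 13.3 kcal/mol: by +0.2 kcal/mol. Its class, 50 steps computed alike, has a median of +0.7 kcal/mol for that change, with eight of ten from 0.0 kcal/mol to +1.4 kcal/mol: this step lies inside that span. For a next step of this class computed alike: add the class's median to the barrier at B3LYP/def2-SVP and allow for 0.7 kcal/mol: in eight of ten or more of these steps the sum lay that near the barrier at B3LYP-D3(BJ)/def2-SVP. For this step too the sum came within the allowance: 13.8 kcal/mol, 0.5 kcal/mol from its barrier at B3LYP-D3(BJ)/def2-SVP; taken as it is, the barrier at B3LYP/def2-SVP misses that at B3LYP-D3(BJ)/def2-SVP by 0.2 kcal/mol; this step is itself among the 50 steps counted.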